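Look at the structures as drawn, `c1ccc([C@H:8]([CH:6]=[CH2:9])[S:5][C:4]#[N:1])nc1>>c1ccc(/[CH:8]=[CH:6]\[CH2:9][N:1]=[C:4]=[S:5])nc1`. C8 carries the pyridine ring, the alkene C6-C9 and S5 of the thiocyanate group, and in that group C4 is triple-bonded to N1. In the product the pyridine ring sits on a cis double bond.

As drawn, from left to right, this step is a [3,3]-sigmatropic rearrangement of an allylic cyanate or thiocyanate to an isocyanate or isothiocyanate.

What changes? N1-C9 forms and S5-C8 breaks. C6-C9 drops to a single bond and N1-C4 to a double bond, while C8-C6 and C4-S5 each rise to a double bond. Count along S5, C4, N1, C9, C6 and C8, and you see that the reacting atoms form a ring of six atoms.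

What would you guess from the structures alone? The forecaster reasoned that the ring on C8 would spread partial charge as S5-C8 stretched, and that this should lower the barrier. It reasoned that the pyridine nitrogen would limit this help by withdrawing electrons. It reasoned that the cis double bond would give part of the help back. On the reaction energy the forecaster reasoned that an isothiocyanate would be markedly more stable than a thiocyanate. It argued that the weak sulfur-carbon single bond and the triple bond would give way to stronger bonds. It reasoned that conjugation of the new alkene with the pyridine ring would add to that, and that the cis geometry would give some back. You would therefore expect a downhill step.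

Time to leave the drawing. The setting, unless another is named: electronic energy, ωB97M-V/def2-TZVP//B3LYP-D3(BJ)/def2-SVP, the gas phase, with a barrier measured from the reactant at its lowest located minimum.

How high is the climb, then? The calculation gives a 25.6 kcal/mol barrier at ωB97M-V/def2-TZVP//B3LYP-D3(BJ)/def2-SVP in the gas phase, in electronic energy, above the reactant at its lowest located minimum. On the barrier, the blind forecast of 24.0 kcal/mol for the barrier in electronic energy above the reactant at its lowest located minimum at ωB97M-V/def2-TZVP//B3LYP-D3(BJ)/def2-SVP in the gas phase turned out 1.6 kcal/mol too low, which counts as a hit.

Where does the count start? The path itself begins in a minimum of its own, and from that point you get a 22.9 kcal/mol barrier at ωB97M-V/def2-TZVP//B3LYP-D3(BJ)/def2-SVP in the gas phase, in electronic energy, above the minimum at the reactant end of the path.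

Now keep the geometries and change the method. The barrier in electronic energy above the reactant at its lowest located minimum in the gas phase, always with the saddle point and the minima on both sides as optimised at B3LYP-D3(BJ)/def2-SVP, comes to 14.2 kcal/mol at B3LYP-D3(BJ)/def2-SVP, 15.8 kcal/mol at B3LYP/6-31G(d), 16.1 kcal/mol at B3LYP-D3(BJ)/def2-TZVP and 25.6 kcal/mol at ωB97M-V/def2-TZVP. Take the two close neighbours of the geometry's own method in turn. With B3LYP-D3(BJ)/def2-SVP as the reference, B3LYP/6-31G(d)//B3LYP-D3(BJ)/def2-SVP gives a barrier, counted from the reactant at its lowest located minimum, that is 1.6 kcal/mol higher, in electronic energy in the gas phase. With B3LYP-D3(BJ)/def2-SVP as the reference, B3LYP-D3(BJ)/def2-TZVP//B3LYP-D3(BJ)/def2-SVP gives a barrier, counted from the reactant at its lowest located minimum, that is 1.9 kcal/mol higher, in electronic energy in the gas phase.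

Last, what about the medium? Start with the polar solvent and its two models. Going from the gas phase to a conductor-like polarizable continuum model of acetonitrile at B3LYP-D3(BJ)/def2-SVP, in electronic energy, moves the barrier, counted from the reactant at its lowest located minimum, by 0.8 kcal/mol: the two values count as about the same. Going from the gas phase to the SMD (solvation model based on density) continuum model of acetonitrile at B3LYP-D3(BJ)/def2-SVP, in electronic energy, lowers the barrier, counted from the reactant at its lowest located minimum, by 2.0 kcal/mol. The other solvent gets the same pair of models. Going from the gas phase to a conductor-like polarizable continuum model of toluene at B3LYP-D3(BJ)/def2-SVP, in electronic energy, moves the barrier, counted from the reactant at its lowest located minimum, by 0.3 kcal/mol: the two values count as about the same. Going from the gas phase to the SMD (solvation model based on density) continuum model of toluene at B3LYP-D3(BJ)/def2-SVP, in electronic energy, lowers the barrier, counted from the reactant at its lowest located minimum, by 1.5 kcal/mol.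

Where does the step lead? The path ends with a -9.2 kcal/mol reaction energy at ωB97M-V/def2-TZVP//B3LYP-D3(BJ)/def2-SVP in the gas phase, in electronic energy, between the minima at the two ends of the path. The geometry's own method gives a -18.5 kcal/mol reaction energy at B3LYP-D3(BJ)/def2-SVP in the gas phase, in electronic energy, between the minima at the two ends of the path. The calculation also has a -6.5 kcal/mol reaction energy at ωB97M-V/def2-TZVP//B3LYP-D3(BJ)/def2-SVP in the gas phase, in electronic energy, between the reactant and the product, each at its lowest located minimum. The blind forecast of -20.0 kcal/mol for the reaction energy in electronic energy between the reactant and the product, each at its lowest located minimum at ωB97M-V/def2-TZVP//B3LYP-D3(BJ)/def2-SVP in the gas phase turned out 13.5 kcal/mol too low.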